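How high is the barrier for this ring closure, and how close can someone get to it from the drawings alone?

Begin with what the forecaster could see: the structures and the bonds that change. It could see no number from the calculation. The step as drawn is `C(N)C[N:4]([C@H]1Cn2c(c(c3ccc(C(=O)O)cc32)C2CCCCC2)-c2ccccc2OC1)CCC[CH2:6][Br:9]>>OC(=O)c1ccc2c(C3CCCCC3)c3-c4c(cccc4)OC[C@@H]([N+:4]4(CCC[CH2:6]4)CCN)Cn3c2c1.[Br-:9]`. As drawn, the step is a displacement of bromide by an amine of the same chain, which closes a ring. N4-C6 forms and C6-Br9 breaks. In the reactant, N4 is a neutral tertiary amine nitrogen, and C6 carries Br9 at the end of a four-carbon chain. In the product, N4 carries a positive formal charge and Br9 stands apart as bromide. The new ring in the product has five atoms.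

The forecaster reasoned that turning a neutral molecule into a cation and an anion should cost energy. It reasoned that several features should ease the step: the tether would keep the nitrogen near the carbon, five-membered closure should be favourable, the primary carbon should be open to attack, and bromide should leave readily. It thought the nitrogen would be a reasonably strong nucleophile. The forecaster thought the polycyclic group on the nitrogen would obstruct the approach, and it reasoned that the short tether would bend the attack out of line at some cost. The pendant primary amine might offer the departing bromide some help, and the ions would stay close as a pair. The forecaster weighed these factors and guessed one figure for the barrier. It expected C6-Br9 to be strongly stretched at the transition state, and it judged N4-C6 to be fairly advanced there. The forecaster reasoned that a late, charge-separated transition state and compression by the ring would explain both lengths.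

The energies and coordinates rest on a neural network potential named OrbMol v2. Barriers start from the reactant-side minimum, as gas-phase electronic energy, if nothing else is said. For this ring closure, the computation yields a barrier of 34.5 kcal/mol. The blind guess of 23.0 kcal/mol for the barrier proved 11.5 kcal/mol too low. The overall step has a reaction energy that comes to 18.0 kcal/mol between the two end minima, with the products together as an ion pair. The barrier rests on one initial conformer.

Now the geometry. The bond orders are of Wiberg's kind, by GFN2-xTB. The saddle point shows N4-C6 with a bond order of 0.33 at the transition state and C6-Br9 with a bond order of 0.55. Take the lengths of N4-C6: the product has N4-C6 at 1.53 Å in the path's last minimum. The optimised transition state has an N4-C6 separation of 2.03 Å in the transition state. The guess of 2.05 Å for N4-C6 came out 0.02 Å too long. For the other bond, the reactant has C6-Br9 of length 1.95 Å at the start of the path. The transition state has C6-Br9 at 2.51 Å at the saddle point. The forecast of 2.55 Å for C6-Br9 was 0.04 Å too long. The potential imitates ωB97M-V/def2-TZVPD. The uphill reaction energy belongs to the gas phase. A polar solvent stabilises the ammonium and bromide ions, and there such a ring closure runs downhill.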